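`F[C:7]([CH:2]=[CH2:9])=[CH2:3].c1ccc([C:6](c2ccccc2)=[S:4])cc1>>F[C:7]1=[CH:2][CH2:9][C:6](c2ccccc2)(c2ccccc2)[S:4][CH2:3]1`

`Cl[C:7]([CH:2]=[CH2:9])=[CH2:3].c1ccc([C:6](c2ccccc2)=[S:4])cc1>>Cl[C:7]1=[CH:2][CH2:9][C:6](c2ccccc2)(c2ccccc2)[S:4][CH2:3]1`

Read from left to right, both reactions drawn here are of one class: each is a hetero-Diels-Alder reaction of a diene with a thiocarbonyl compound.

Same in the fluoro member and the chloro member: the partner is the thiocarbonyl compound, with C6 double-bonded to S4 and two phenyl rings on C6. The other molecule is a four-carbon diene, with double bonds at C9-C2 and C7-C3, joined through the single bond C2-C7. Two bonds form, the same ones in both members: C9-C6 joins one methylene end of the diene to the thiocarbonyl carbon, and C3-S4 joins the other methylene end to sulfur. No bond breaks outright. C6-S4, C9-C2 and C7-C3 each drop to a single bond, and C2-C7 rises to a double bond.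

The one difference is the group on C7: a fluorine atom in the fluoro member, a chlorine atom in the chloro member. C7 is an inner carbon of the diene and forms no new bond itself. It stands directly next to C3, one of the atoms that does, and two bonds away from C9, the other diene atom that does.

Each product is a six-membered ring of five carbons and one sulfur. Going round it: S4, C3, C7, C2, C9, C6. The ring's one double bond is C2-C7, so the halogen stays on a doubly bonded ring carbon, while both phenyl rings stay on C6, directly bonded to S4.

The numbers compared are electronic energies in the gas phase; both members' barriers are counted from the separated molecules; both levels use one set of geometries, optimised at B3LYP-D3(BJ)/def2-SVP; gaps of 1.0 kcal/mol or less are left uncalled.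

The fluoro member's barrier stands at 16.9 kcal/mol and the chloro member's at 15.6 kcal/mol at M06-2X/def2-TZVP: the chloro member has the lower barrier, by 1.3 kcal/mol.

For the fluoro member the barrier at ωB97M-V/def2-TZVP is 17.6 kcal/mol, for the chloro member it is 16.3 kcal/mol: the two lie 1.3 kcal/mol apart, and the chloro member has the lower barrier.

With the change of level the fluoro member's barrier moves by +0.7 kcal/mol and the chloro member's by +0.7 kcal/mol: taken as the chloro member's barrier less the fluoro member's, the gap is -1.3 kcal/mol before the change and after, the same to the tenth.

For the 31 pairs counted in this class, which 52 reactions make up, a single barrier moves by a median of 0.7 kcal/mol, the gap of a pair by a median of 0.1 kcal/mol, signs left aside; eight of ten gaps stay within 0.2 kcal/mol; of the 16 pairs with a called gap at M06-2X/def2-TZVP the order is the same at ωB97M-V/def2-TZVP for 14, the other way round for none and too close to call for 2; the class's count takes in this pair too.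

For a further pair of this class, take the gap at M06-2X/def2-TZVP as the estimate of the gap at ωB97M-V/def2-TZVP, usually to within 0.2 kcal/mol; a single barrier is another matter: its median move, 0.7 kcal/mol, is at least twice the gap's, 0.1 kcal/mol; these numbers are on the change of level alone, not on how true either level is.

Here the gap moves by 0.0 kcal/mol, which is within the allowance of 0.2 kcal/mol; the chloro member has the lower barrier at M06-2X/def2-TZVP and at ωB97M-V/def2-TZVP alike: the order holds.

How often such an estimate holds was counted on some computed cases of the class; for further cases it may hold less often.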